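Groups at the reacting atoms first, read straight off the drawing: `CO[C:1](=[O:7])[CH-:2][N+:5]#[C:8]c1cccc(C#N)c1>>CO[c:1]1[o:7][c:8](-c2cccc(C#N)c2)[n:5][cH:2]1`. As drawn, from left to right, this step is a ring closure of a C-acyl nitrile ylide to an oxazole.

Left side, atom by atom. C1 is the carbonyl carbon of a methyl ester: it carries the methoxy group, a double bond to O7 and a single bond to C2. C2 bears one hydrogen and the formal negative charge, and its other neighbour is N5. N5 bears the formal positive charge and is triply bonded to C8. C8 has one further substituent, a benzene ring with a cyano group meta to the point of attachment. The atoms O7, C1, C2, N5 and C8 are linked in an open chain, in that order, and the two formal charges cancel, so the reactant is neutral overall.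

Right side: a neutral molecule with no formal charges, and its oxazole is a five-membered ring. Going round that ring from the methoxy-bearing carbon gives C1, O7, C8, N5, C2, and C2 is bonded back to C1. The cyanophenyl group sits on C8, and C2 is the ring carbon with the hydrogen.

Bond bookkeeping: C8-O7 forms and is the one new bond; it closes the ring. Nothing breaks as drawn. In a Kekulé drawing of the product, C1-O7 drops to a single bond and C2-C1 rises to a double bond, while C8-N5 is a double bond where the reactant has a triple bond.

The two levels differ in how the energy is computed, not in the structures: the geometries are those of B3LYP-D3(BJ)/def2-SVP; a reaction energy is the difference between the reactant and the product, each at its lowest located minimum; electronic energies in the gas phase are used throughout. At B3LYP-D3(BJ)/def2-SVP this step's reaction energy is -25.4 kcal/mol; at ωB97M-V/def2-TZVP it is -32.6 kcal/mol: the reaction energy shifts by -7.2 kcal/mol. For this class (54 counted steps), the median shift is -7.9 kcal/mol and eight of ten fall between -8.7 kcal/mol and -6.6 kcal/mol; among those counted, this step lies inside that span. For a further step of this class, the estimate of the reaction energy at ωB97M-V/def2-TZVP is the value at B3LYP-D3(BJ)/def2-SVP less 7.9 kcal/mol, give or take 1.3 kcal/mol, that span's farthest reach from its median; it is the shift's spread that the margin measures: how near either level comes to the true value is another matter. Applied to this step, the rule turns -25.4 kcal/mol into -33.3 kcal/mol (less 7.9 kcal/mol); the value computed at ωB97M-V/def2-TZVP is -32.6 kcal/mol, 0.7 kcal/mol away, inside the margin; taken over unchanged, the value at B3LYP-D3(BJ)/def2-SVP would lie 7.2 kcal/mol from the one at ωB97M-V/def2-TZVP.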